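Starting at the reactant end of the path, the two partners are `[N-:3]=[N+:7]=[O:1]` and `CCOC(=O)[CH:9]=[C:6](C)C`, and the drawn product is `CCOC(=O)[C@H:9]1[N:3]=[N:7][O:1][C:6]1(C)C`. The step drawn here, read from left to right, is a 1,3-dipolar cycloaddition of nitrous oxide to an alkene.

Reading the left side: the three-atom chain has N7 in the middle with a formal plus charge, N3 at one terminus with a formal minus charge, and O1 at the other terminus. N7 is drawn with a double bond to each of its neighbours. In the alkene, C9 carries the ester group and one hydrogen, C6 carries two methyl groups, and C6-C9 is the double bond.

Reading the right side: O1 is bonded to C6 and N3 to C9, so a ring of five atoms closes, running C9, N3, N7, O1, C6. Three ring atoms come from the chain and two from the alkene. Two bonds form, O1-C6 and N3-C9. O1-N7 drops to a single bond, and C6-C9 drops to a single bond. N3-N7 is drawn double on both sides. Both formal charges are gone in the drawn product. The ester group stays on C9 and both methyl groups stay on C6.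

Conventions for later me: the level is B3LYP-D3(BJ)/def2-SVP in the gas phase and the energies are given in electronic energy, unless something else is named; a barrier is counted from the complex of the two partners. Also, by bond order is meant the Wiberg bond order in the IAO basis, by charge the IAO charge.

Look at the two pairs of atoms that have to bond, O1 with C6 and N3 with C9. 1% into the stretch of the path in which the bonds change, the electronic energy at B3LYP-D3(BJ)/def2-SVP in the gas phase stands at 15.0 kcal/mol above the complex of the two partners; O1-C6 is 2.42 Å long (bond order 0.05), N3-C9 is 2.47 Å long (0.05).

Now the saddle point. Where does the transition state lie? The transition state comes at 46% of the stretch of the path in which the bonds change. How high is it? The calculation gives a barrier of 29.0 kcal/mol in electronic energy above the complex of the two partners at B3LYP-D3(BJ)/def2-SVP in the gas phase. Right beside it stands a barrier of 32.1 kcal/mol in electronic energy above the complex of the two partners at ωB97M-V/def2-TZVP//B3LYP-D3(BJ)/def2-SVP in the gas phase. How far have the two forming bonds come there? The two forming bonds have made 41% of their change in bond order at the transition state, on average: by that measure (under 40% early, over 60% late) it is central; where it lies on the way, in per cent of the stretch, is another measure. At the transition state the reacting atoms form a ring of five atoms, and the carbonyl group on C9 is s-cis: its oxygen lies on the same side of its bond to C9 as the double bond C6-C9. Along the path the bonds change in one stage.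

Back to the same two pairs of atoms, O1 with C6 and N3 with C9, on the far side of the saddle point. 96% into the stretch of the path in which the bonds change, the electronic energy at B3LYP-D3(BJ)/def2-SVP in the gas phase stands at 7.5 kcal/mol above the complex of the two partners; O1-C6 is 1.57 Å long (bond order 0.80), N3-C9 is 1.55 Å long (0.92). At 96% of that stretch the path is not yet at its end: the energy there lies 4.9 kcal/mol above the minimum at the product end of the path. The step has a reaction energy in electronic energy between the minima at the two ends of the path at B3LYP-D3(BJ)/def2-SVP in the gas phase that comes to 2.6 kcal/mol. With the geometries unchanged, a better level, ωB97M-V/def2-TZVP, gives this step a reaction energy of -4.9 kcal/mol. In electronic energy the step is therefore downhill, not uphill.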